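`CC[C:3]#[N+:6][O-:5].COC[C:2]#[CH:4]>>CC[c:3]1[n:6][o:5][cH:4][c:2]1COC`

`Fc1ccccc1[C:3]#[N+:6][O-:5].COC[C:2]#[CH:4]>>COC[c:2]1[c:3](-c2ccccc2F)[n:6][o:5][cH:4]1`

Taken from left to right as drawn, the one reaction is a 1,3-dipolar cycloaddition of a nitrile oxide to an alkyne and so is the other.

The single change between the two structures is the group on C3: an ethyl group in the ethyl member, a 2-fluorophenyl group in the 2-fluorophenyl member. The left-hand side of each reaction holds two separate molecules. One is the nitrile oxide, a chain C3-N6-O5 with a triple bond between C3 and N6, a positive formal charge on N6 and a negative formal charge on O5. The other is the alkyne, with a triple bond between C2 and C4; C4 is the terminal carbon and carries hydrogen, and C2 carries a methoxymethyl group. The right-hand side of each reaction holds one molecule, built on a five-membered ring in which C3 is bonded to N6, N6 to O5, O5 to C4, C4 to C2 and C2 to C3. The bonds C3-C2 and O5-C4 are new on this side. The triple bonds C3-N6 and C2-C4 are gone, each pair of atoms remaining bonded within the ring, and the two formal charges are gone as well. The changed group is attached directly to C3, an atom whose bonds change, on both sides of both reactions: on the left C3 is the carbon of the nitrile oxide, on the right a ring carbon bearing the new bond C3-C2. In the 2-fluorophenyl member the fluorine stands three bonds from C3.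

Reactants and products keep their gas-phase structures, and the solvent model is applied to these in a single-point calculation; lower means more negative or less positive, and a lower member is named only where the two differ by more than 1.0 kcal/mol; for both members the reaction energy is taken between the separate, relaxed molecules of the two sides, right-hand side less left-hand side; neither the kind of energy nor the level changes: each number is an electronic reaction energy at B3LYP-D3(BJ)/def2-SVP.

In the gas phase the reaction energy of the ethyl member is -83.1 kcal/mol and that of the 2-fluorophenyl member -81.8 kcal/mol: the ethyl member is lower in reaction energy by 1.3 kcal/mol.

For the reaction energy in a conductor-like polarizable continuum model of toluene the calculation returns -81.7 kcal/mol for the ethyl member and -80.9 kcal/mol for the 2-fluorophenyl member: a difference of 0.8 kcal/mol, too close to call.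

Run the 2-fluorophenyl member's reaction forwards and the ethyl member's backwards, on paper: the energy of that exchange is the 2-fluorophenyl member's reaction energy less the ethyl member's.

From the gas phase to the conductor-like model of toluene, +1.4 kcal/mol is the shift of the ethyl member's reaction energy and +0.9 kcal/mol that of the 2-fluorophenyl member's: the difference goes from +1.3 kcal/mol to +0.8 kcal/mol, a change of 0.5 kcal/mol.

From 82 reactions of this class 101 pairs were formed and counted: 0.2 kcal/mol is the median size of a difference's change, 1.2 kcal/mol that of a reaction energy's shift; in eight pairs out of ten the change is 0.5 kcal/mol or less; ranking is possible in the gas phase for 61 pairs: in the conductor-like model of toluene the ranking comes out the same in 58, opposite in none, too close to call in 3; this pair is part of that count.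

In the case of one more pair from this class, estimate the difference in the conductor-like model of toluene by the one in the gas phase; eight times out of ten the two lie within 0.5 kcal/mol; the lower member stays the lower in 58 of 61 pairs that can be ranked; single reaction energies are shifted at least twice as much, 1.2 kcal/mol against 0.2 kcal/mol in the median; the accuracy of the continuum model is not what these counts test.

In this pair the difference changes by 0.5 kcal/mol, within the rule's 0.5 kcal/mol; in the gas phase the lower reaction energy belongs to the ethyl member; in the conductor-like model of toluene the call is too close.

How often such an estimate holds was counted on some computed cases of the class; for further cases it may hold less often.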